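`O=[N+]([O-])c1ccc([N:9]=[N+:5]=[N-:4])cc1.CN(C)[CH:2]=[CH2:8]`

Trust nothing until the atoms are counted: the ring in which the bonds change holds five of them, N9, N5, N4, C8 and C2. The reaction as drawn runs `O=[N+]([O-])c1ccc([N:9]=[N+:5]=[N-:4])cc1.CN(C)[CH:2]=[CH2:8]>>CN(C)[C@H:2]1[N:9](c2ccc([N+](=O)[O-])cc2)[N:5]=[N:4][CH2:8]1`. As drawn, from left to right, this step is a 1,3-dipolar cycloaddition of an azide to an alkene. N9 is bonded to a benzene ring that bears a nitro group, and N9, N5 and N4 form an unbranched chain with N4 at its free end. N5 carries a formal plus charge and N4 a formal minus charge; in the drawn product neither does. The partner holds the double bond C2-C8. C2 bears the dimethylamino group, and C8 is a methylene end. On the right of the arrow, N9 is bonded to C2 and N4 to C8, so two bonds form, N9-C2 and N4-C8, and a ring closes. In the same drawing, N9-N5 drops to a single bond and C2-C8 drops to a single bond, while N4-N5 is drawn double on both sides.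

That is the drawing; what the atoms do along the path is open. A claim about that path needs its terms stated: here the level is B3LYP-D3(BJ)/def2-SVP in the gas phase, energies are told in electronic energy and a barrier is measured from the complex of the two partners, save where something else is named. By bond order is meant the Wiberg bond order in the IAO basis.

How far apart do N4 and C8 stand, and N9 and C2, at a point on the path? 25% of the way along the stretch of the path in which the bonds change, the electronic energy at B3LYP-D3(BJ)/def2-SVP in the gas phase lies 13.3 kcal/mol above the complex of the two partners; N9-C2 measures 2.58 Å (bond order 0.11), N4-C8 measures 2.07 Å (0.38). Where, then, does the transition state lie? 29% of the stretch of the path in which the bonds change lies before the transition state. And how high is it? The calculation finds a 13.5 kcal/mol barrier above the complex of the two partners, in electronic energy at B3LYP-D3(BJ)/def2-SVP in the gas phase. Beside it stands an 18.5 kcal/mol barrier above the complex of the two partners, in electronic energy at ωB97M-V/def2-TZVP//B3LYP-D3(BJ)/def2-SVP in the gas phase.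

Which of the two new bonds has come further at that saddle point, N9-C2 or N4-C8? At the transition state, N4-C8 is further along than N9-C2. And how far have the bond changes come there? Judged by how far the bond changes have come at the transition state, 31% on average (under 40% early, over 60% late), the transition state is early; the per cent of the stretch says where it lies on the way, which is another measure.

What do N9-C2 and N4-C8 measure on the far side of the saddle point? 99% of the way along the stretch of the path in which the bonds change, the electronic energy at B3LYP-D3(BJ)/def2-SVP in the gas phase lies 7.8 kcal/mol below the complex of the two partners; N9-C2 measures 1.61 Å (bond order 0.81), N4-C8 measures 1.47 Å (0.99). Take care: the point at 99% of that stretch is not the path's end: its energy stands 8.4 kcal/mol above the minimum at the product end of the path. The step comes out with a reaction energy of -16.2 kcal/mol between the minima at the two ends of the path, in electronic energy at B3LYP-D3(BJ)/def2-SVP in the gas phase.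

Do the two new bonds change together or one after the other? Along the path N4-C8 changes before N9-C2. At what point of the stretch is each of them half changed? N4-C8 is half changed at 30% of the stretch of the path in which the bonds change, and N9-C2 is half changed at 72% of that stretch.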